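In `CO/C=[N:4]/[CH2:3][CH3:7]>>COC=[N+:4]=[CH-:3].[CH4:7]`, an ethyl group sits on N4: its methylene carbon C3 is bonded to N4 and carries H3 and one further hydrogen, and its methyl carbon C7 is bonded to C3. A class here gathers steps in which the same bonds change; in this step a carbon-hydrogen bond forms, a carbon-carbon bond breaks, a carbon-hydrogen bond breaks and a carbon-nitrogen single bond becomes a double bond; its fellow members are steps that start from one molecule, from two public data sets, recomputed here. For the class it counts which bonds change and which of them share an atom, nothing else in the molecule; no member has more than 10 non-hydrogen atoms. The reactant `[CH3:7][CH2:3]/[N:4]=C/OC` is an open chain with no formal charge. Beyond the ethyl group, N4 is joined by a double bond to a carbon that bears one hydrogen and a methoxy group. One molecule gives two in this step. The C3-H3 bond breaks and the C7-H3 bond forms, with H3 as the atom that the two carbons exchange. The C7-C3 bond also breaks, which separates the methyl carbon from the chain, and C3-N4 rises to a double bond. At the saddle point, C3, C7 and H3 form a three-membered ring, with N4 outside it. The products are methane, `[CH4:7]`, in which H3 is the fourth hydrogen on C7, and `[CH-:3]=[N+:4]=COC`, in which N4 bears two double bonds and a formal positive charge, and C3, now with one hydrogen, bears a formal negative charge. One level throughout, B3LYP-D3(BJ)/def2-SVP, gas phase, geometries and harmonic frequencies included; in this class one molecule passes through the saddle point; each barrier is taken from the minimum at the reactant end of the path. The zero-point energy is the vibrational energy left at absolute zero; the saddle point's share less the starting point's is added to the electronic barrier. This step's barrier is 80.4 kcal/mol in electronic energy and 74.6 kcal/mol with zero-point energy: a correction of -5.8 kcal/mol. Four in five of 89 counted steps of the class show a correction from -5.6 kcal/mol to -4.2 kcal/mol, median -5.0 kcal/mol; this step's correction lies under that range. To estimate a further step of this class, take 5.0 kcal/mol off its electronic barrier and expect to be within 0.8 kcal/mol, as for at least four in five counted steps. Here: 75.4 kcal/mol with the median correction, 74.6 kcal/mol by the calculation: 0.8 kcal/mol apart, inside the margin; the margin is the longer of that range's two sides from the median, so a step beyond the end nearer the median can still lie inside it. This step's electronic barrier is better taken from ωB97M-V/def2-TZVP, which on the same geometries gives 87.7 kcal/mol.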